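`C/C=[C:2](O)/[C:3](C)=[N:4]\N`

Today's case is a migration, and you begin with the bonds: C2-N4 forms and C2-C3 breaks. Write the reaction out in full, `C/C=[C:2](O)/[C:3](C)=[N:4]\N>>C/C=[C:2](O)/[N+:4](N)=[C-:3]\C`, and read it atom by atom. In the reactant `C/C=[C:2](O)/[C:3](C)=[N:4]\N`, C2 carries a hydroxyl group and is joined to C3. C3 bears a methyl group and is doubly bonded to N4. N4 in turn holds an amino group. What happens to C2? It gives up its place on C3 and takes a place on N4. Now look at the product `C/C=[C:2](O)/[N+:4](N)=[C-:3]\C`. N4 has three neighbours there and is drawn with a positive formal charge. C3 keeps its methyl group and its double bond to N4, and it is drawn with a negative formal charge. So a neutral molecule without formal charges becomes one with a pair of opposite formal charges on adjacent atoms.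

Which questions are open at this point? How high is the barrier for moving C2 across, and how does that number depend on the level at which you ask for it? One remark on procedure comes before the answers. The saddle point and the minima on both sides were optimised at B3LYP-D3(BJ)/def2-SVP, and every other level is a single point on those geometries. You also need a convention for the energies: unless something else is named, an energy here is an electronic energy at B3LYP-D3(BJ)/def2-SVP in the gas phase, and a barrier is counted from the minimum at the reactant end of the path.

Start with the geometry's own level, where the migration of C2 has a barrier in electronic energy above the minimum at the reactant end of the path at B3LYP-D3(BJ)/def2-SVP in the gas phase that comes to 93.4 kcal/mol. And the energy of the charge-separated product? The same calculation finds a 42.2 kcal/mol reaction energy in electronic energy between the minima at the two ends of the path at B3LYP-D3(BJ)/def2-SVP in the gas phase.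

Now you turn to the second level. It yields a barrier in electronic energy above the minimum at the reactant end of the path at B3LYP/def2-SVP//B3LYP-D3(BJ)/def2-SVP in the gas phase that comes to 92.9 kcal/mol. What separates the two barriers you have so far? Here, at B3LYP-D3(BJ)/def2-SVP, in electronic energy, the D3(BJ) dispersion term moves the barrier, counted from the minimum at the reactant end of the path, by 0.5 kcal/mol, which counts as about the same. For the two ends of the path the second level returns a 42.1 kcal/mol reaction energy in electronic energy between the minima at the two ends of the path at B3LYP/def2-SVP//B3LYP-D3(BJ)/def2-SVP in the gas phase.

The remaining level comes out with a barrier in electronic energy above the minimum at the reactant end of the path at ωB97M-V/def2-TZVP//B3LYP-D3(BJ)/def2-SVP in the gas phase that comes to 89.1 kcal/mol. For the product it has a 39.9 kcal/mol reaction energy in electronic energy between the minima at the two ends of the path at ωB97M-V/def2-TZVP//B3LYP-D3(BJ)/def2-SVP in the gas phase. How does its barrier stand against the one you started from? Read the shift directly: set against B3LYP-D3(BJ)/def2-SVP, ωB97M-V/def2-TZVP//B3LYP-D3(BJ)/def2-SVP lowers the barrier, counted from the minimum at the reactant end of the path, by 4.3 kcal/mol, both in electronic energy in the gas phase.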